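`O=C[CH:6]([C:7]#[CH:9])[CH:5]=O`

The forecaster thought of this at once as a shift of the formyl carbon C5 along a three-carbon unit, done in one motion. Before going further with that, here is what the drawings themselves show. The reactant is `O=C[CH:6]([C:7]#[CH:9])[CH:5]=O`: C6 carries two formyl groups and the ethynyl group, and C9 is the terminal alkyne carbon. The product is `O=C[CH:6]=[C:7]=[CH:9][CH:5]=O`, an allene with one formyl group on either side. Between the two drawings C5-C6 breaks and C5-C9 forms. The triple bond C9-C7 drops to a double bond, and the single bond C6-C7 rises to a double bond. The reacting atoms C5, C6, C7 and C9 make a ring of four atoms at the transition state.

Now the forecast, which was made from the structures alone. The forecaster reasoned that no charges would need to be separated and that the step should be pericyclic in character. It reasoned that a thermal shift of a carbon group with only four electrons in play should be geometrically awkward, since the migrating carbon would have to be partly bonded to both termini in a tight arrangement. The forecaster thought that the acyl group could ease this somewhat through its oxygen lone pairs and its carbonyl pi system, and that the second formyl group and the developing conjugation should help at the termini. Even so, the barrier was expected to lie clearly above that of ordinary six-electron pericyclic steps.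

On the look of the transition state, the forecaster assumed a reaction close to thermoneutral and a symmetric bridging of C5 over the two termini. The forecaster concluded that the transition state should be central, with both partial bonds expected to be stretched to comparable lengths. The forming bond was expected to be slightly the longer of the two, since the forecaster judged that it would be only partly made.

Next, what the calculation gives, geometry before energies. The saddle point has C5-C6 at 2.17 Å and C5-C9 at 2.14 Å at the transition state. A note to self on definitions: bond orders are Wiberg bond orders in the IAO basis and charges are IAO charges, at B3LYP-D3(BJ)/def2-SVP on the data set's geometries. In those terms the calculation gives C5-C6 with a bond order of 0.33 at the transition state and C5-C9 with a bond order of 0.31. The two bonds of the carbon chain come out as C9-C7 with a bond order of 2.33 and C6-C7 with a bond order of 1.25. On how far each partial bond has come: C5-C6 stands at 66% of its change in bond order, and C5-C9 stands at 28% of its change in bond order. Comparing them, at the transition state, C5-C6 is further along than C5-C9. As an overall measure, on average the two forming and breaking bonds stand at 47% of their change in bond order at the transition state. For the charges, the calculation gives C5 with a charge of 0.31 e, flanked by C9 with a charge of -0.25 e and C6 with a charge of -0.29 e.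

Now the energies, and the convention for them: energies are given in electronic energy at B3LYP-D3/TZVP in the gas phase, unless something else is named, and a barrier is counted from the reactant as the data set optimised it on its own. The energies are the RGD1 data set's own, at B3LYP-D3/TZVP; the set assigned the saddle point to this reaction with a trained classifier and reports no path followed from it at a DFT level; bond orders and charges are ours, at B3LYP-D3(BJ)/def2-SVP on the data set's geometries. The data set lists this step in the opposite direction: the side told here as the reactant is the one that it lists as the product, and the barrier told here is counted from the data set's own energies of the saddle point and of that side. For the shift of the formyl group the calculation gives a barrier in electronic energy at B3LYP-D3/TZVP in the gas phase (above the reactant as the data set optimised it on its own) that comes to 44.6 kcal/mol. Between the two sides it gives a -16.4 kcal/mol reaction energy in electronic energy at B3LYP-D3/TZVP in the gas phase (between the molecules of the two sides, each as the data set optimised it on its own). At this level the calculation puts the step further downhill than the near-thermoneutral reaction assumed in the forecast. For the way back it gives a 61.0 kcal/mol reverse barrier in electronic energy at B3LYP-D3/TZVP in the gas phase (above the product as the data set optimised it on its own).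

The verdicts, item by item. On the barrier: the blind forecast of 48.0 kcal/mol for the barrier in electronic energy at B3LYP-D3/TZVP in the gas phase (above the reactant as the data set optimised it on its own) came out 3.4 kcal/mol too high. On where the saddle point lies: the blind forecast that the transition state would be central holds: the saddle point is central. On the breaking bond: the blind forecast of 2.15 Å for C5-C6 at the transition state came out 0.02 Å too short, which counts as a hit. On the forming bond: the forecast of 2.20 Å for C5-C9 came out 0.06 Å too long, which counts as a hit.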